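`COC/[N:1]=[C:9](\C)[O:6][C:4](C)=O>>COC[N:1]([C:9](C)=[O:6])[C:4](C)=O`

`C[C:4](=O)[O:6]/[C:9](C)=[N:1]/C1CCCC1>>C[C:4](=O)[N:1](C1CCCC1)[C:9](C)=[O:6]`

As drawn, from left to right, either reaction is a Mumm rearrangement.

What stays the same in both: the whole reacting core. The methoxymethyl member and the cyclopentyl member each start from a molecule with an open-chain core in which O6 links two carbons. On one side sits C4, the carbonyl carbon of an acetyl group. On the other sits C9, which carries a methyl group and a double bond to N1. In both reactions N1-C4 forms and O6-C4 breaks. C9-O6 rises to a double bond, and C9-N1 drops to a single bond. The one group that is changed stands on N1, directly on an atom of the new bond. In the methoxymethyl member, N1 carries a methylene carbon, and that carbon carries a methoxy oxygen. In the cyclopentyl member, N1 carries a ring carbon of the cyclopentyl group. That ring is saturated and has five carbons. Neither group has a bond that forms or breaks. Each product is an imide: N1 has single bonds to C4, C9 and the attached carbon of the changed group. C4 and C9 are both acetyl carbonyl carbons, and O6 is now the carbonyl oxygen on C9.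

At 1.0 kcal/mol or less a gap counts as too close to call; all barriers here are electronic energies in the gas phase; each structure is the one optimised at B3LYP-D3(BJ)/def2-SVP, whatever the level of its energy; for either member a barrier is the height above the reactant at its lowest located minimum.

The barriers at B3LYP/def2-SVP are 16.7 kcal/mol for the methoxymethyl member and 19.1 kcal/mol for the cyclopentyl member; the methoxymethyl member's is the lower by 2.4 kcal/mol.

At B3LYP-D3(BJ)/def2-SVP one finds a barrier of 16.4 kcal/mol for the methoxymethyl member and of 16.5 kcal/mol for the cyclopentyl member; the gap, 0.1 kcal/mol, is too close to call.

The barriers move by -0.3 kcal/mol for the methoxymethyl member and by -2.6 kcal/mol for the cyclopentyl member between B3LYP/def2-SVP and B3LYP-D3(BJ)/def2-SVP: the gap (the cyclopentyl member's barrier less the methoxymethyl member's) goes from +2.4 kcal/mol to +0.1 kcal/mol and so moves by 2.3 kcal/mol.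

With 136 pairs of 109 reactions of this class counted, the same change of level moves a barrier by 1.3 kcal/mol in the median and a pair's gap by 0.6 kcal/mol, sizes without sign; eight of ten gaps move by 1.4 kcal/mol or less; counted over the 92 pairs whose gap is called at B3LYP/def2-SVP: the same order at B3LYP-D3(BJ)/def2-SVP in 67, the other order in none, too close to call in 25; this pair is among those counted.

Where a further pair of the class comes in, what the gap is at B3LYP/def2-SVP serves as the estimate at B3LYP-D3(BJ)/def2-SVP, and eight of ten stay within 1.4 kcal/mol of that; the barriers themselves move at least twice as far: 1.3 kcal/mol in the median against 0.6 kcal/mol; the 1.4 kcal/mol comes from the spread of the gaps' moves and says nothing of the error of either level.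

The gap of this pair moves by 2.3 kcal/mol, which lies beyond the 1.4 kcal/mol that covers eight cases of ten; and the order that is called at B3LYP/def2-SVP cannot be called at B3LYP-D3(BJ)/def2-SVP.

How often such an estimate holds was counted on some computed cases of the class; for further cases it may hold less often.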